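`COC(=O)OC(C)(C)[C:6]#[CH:1].C[S:8][OH:2]>>COC(=O)OC(C)(C)/[CH:6]=[CH:1]/[S@:8](C)=[O:2]`

`CCC(=O)C(C)(C)[C:6]#[CH:1].C[S:8][OH:2]>>CCC(=O)C(C)(C)/[CH:6]=[CH:1]/[S@:8](C)=[O:2]`

As drawn, from left to right, either reaction is a syn addition of a sulfenic acid to an alkyne over five centres, giving the vinyl sulfoxide.

In the methoxycarbonyloxy member and the propanoyl member alike, the reagent is methanesulfenic acid: a sulfur, S8, carrying a methyl group and an oxygen, O2, which carries the hydrogen H2. The alkyne is terminal in both, with C1 as the end carbon, still bearing its own hydrogen, and C6 as the inner carbon. In both, C1-S8 forms, C6-H2 forms and O2-H2 breaks. C6-C1 is drawn as a triple bond in the alkyne and as a double bond in the product, and S8-O2 as a single bond in the sulfenic acid and as a double bond in the product. C6 is bonded to a carbon with two methyl groups, and the fourth bond of that carbon goes to the one group that is changed. In the methoxycarbonyloxy member this is the methoxycarbonyloxy group, attached through oxygen, which makes the alkyne a carbonate. In the propanoyl member it is the propanoyl group, attached through its carbonyl carbon, which makes the alkyne a ketone. The changed group stands on the atom next to C6, which is itself no reacting atom, and none of the group's own bonds changes. Each product is a vinyl sulfoxide, with S8 on C1 and the former H2 on C6.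

Each structure is the one optimised in the gas phase, with the solvent model added by a single-point calculation; the two barriers have the same kind of zero: the separated molecules; the kind of energy and the level stay the same throughout: electronic energy, at B3LYP-D3(BJ)/def2-SVP; a gap is called only where it is larger than 1.0 kcal/mol.

The methoxycarbonyloxy member comes to a barrier of 3.8 kcal/mol in the gas phase, the propanoyl member to one of 8.6 kcal/mol; the gap is 4.8 kcal/mol, and the lower barrier is the methoxycarbonyloxy member's.

In a conductor-like polarizable continuum model of toluene one finds a barrier of 6.1 kcal/mol for the methoxycarbonyloxy member and of 10.2 kcal/mol for the propanoyl member; the methoxycarbonyloxy member's is the lower by 4.1 kcal/mol.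

Going from the gas phase to the conductor-like model of toluene, the barrier of the methoxycarbonyloxy member moves by +2.3 kcal/mol, that of the propanoyl member by +1.6 kcal/mol: the gap (the propanoyl member's barrier less the methoxycarbonyloxy member's) goes from +4.8 kcal/mol to +4.1 kcal/mol and so moves by 0.7 kcal/mol.

Across 212 counted pairs of 169 reactions in this class, the sizes of the moves have these medians: 1.7 kcal/mol for a barrier, 0.2 kcal/mol for a gap; for eight of ten gaps the move is 0.4 kcal/mol or less; among the 99 pairs with a called gap in the gas phase the order is the same in the conductor-like model of toluene for 94, the other way round for none and too close to call for 5; this pair is one of those counted.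

Where a further pair of the class comes in, take the gap in the gas phase as the estimate of the gap in the conductor-like model of toluene, usually to within 0.4 kcal/mol; a single barrier is another matter: its median move, 1.7 kcal/mol, is at least twice the gap's, 0.2 kcal/mol; how true the continuum model is lies outside these numbers.

This pair's gap moves by 0.7 kcal/mol, beyond the allowance of 0.4 kcal/mol; the pair's order holds: the methoxycarbonyloxy member has the lower barrier in the gas phase and in the conductor-like model of toluene.

How often such an estimate holds was counted on some computed cases of the class; for further cases it may hold less often.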